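`CC(=O)[CH:7]=[N+:3]=[N-:5].O=S(=O)(c1ccc(Cl)cc1)[C:1]#[N:2]>>CC(=O)[C@@H:7]1[N:3]=[N:5][N:2]=[C:1]1S(=O)(=O)c1ccc(Cl)cc1`

`[CH2:7]=[N+:3]=[N-:5].O=S(=O)(c1ccc(Cl)cc1)[C:1]#[N:2]>>O=S(=O)(c1ccc(Cl)cc1)[C:1]1=[N:2][N:5]=[N:3][CH2:7]1`

Taken from left to right as drawn, the one reaction is a 1,3-dipolar cycloaddition of a diazo compound to a cyano group and so is the other.

What stays the same in both reactions is the partner of the diazo compound on the left-hand side: a sulfonyl cyanide in which the cyano carbon C1, triple-bonded to N2, carries a sulfonyl group with a para-chlorophenyl ring on sulfur. Each left-hand side also holds a diazo unit, the chain C7, N3, N5, with C7 double-bonded to N3, a formal positive charge on N3 and a formal negative charge on N5. Each right-hand side is one neutral molecule, a ring of five atoms in the sequence C7, N3, N5, N2, C1. In the acetyl member and the hydrogen member alike, C7-C1 and N5-N2 form. No bond between the labelled atoms is broken. C7-N3 drops to a single bond, and C1-N2 is a double bond on the right-hand side where the left-hand side has a triple bond. The formal charges of the diazo unit are absent on the right-hand side.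

The one group that is changed stands on C7. The acetyl member has an acetyl group there, joined to C7 through its carbonyl carbon, beside one hydrogen; the hydrogen member has a second hydrogen in that position. C7 is itself an atom whose bonds change, and the group is on it on both sides: on the diazo carbon at the left, on the ring carbon bonded to C1 and N3 at the right.

Both reaction energies are defined alike: the difference between the separate, relaxed molecules of the two sides, with the left-hand side subtracted; the structures of reactants and products were optimised once, in the gas phase, and both media use them; lower means more negative or less positive, and a lower member is named only where the two differ by more than 1.0 kcal/mol; the reaction energies compared are electronic ones, from the single level B3LYP-D3(BJ)/def2-SVP.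

The reaction energies in the gas phase are -13.3 kcal/mol (the acetyl member) and -22.1 kcal/mol (the hydrogen member), so that the hydrogen member lies 8.8 kcal/mol lower.

For the reaction energy in a conductor-like polarizable continuum model of acetonitrile the calculation returns -11.8 kcal/mol for the acetyl member and -24.1 kcal/mol for the hydrogen member; the difference comes to 12.3 kcal/mol, and the lower value belongs to the hydrogen member.

Run the hydrogen member's reaction forwards and the acetyl member's backwards, on paper: the energy of that exchange is the hydrogen member's reaction energy less the acetyl member's.

The acetyl member's reaction energy shifts by +1.5 kcal/mol between the gas phase and the conductor-like model of acetonitrile; the hydrogen member's shifts by -2.0 kcal/mol; the difference reads -8.8 kcal/mol in the gas phase and -12.3 kcal/mol in the conductor-like model of acetonitrile and so changes by 3.5 kcal/mol.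

Within the class (47 counted pairs from 39 reactions), signs aside, the median is 1.5 kcal/mol for a reaction energy's shift and 1.0 kcal/mol for a difference's change, and 2.3 kcal/mol bounds the change in eight pairs out of ten; 38 pairs can be ranked in the gas phase, and in the conductor-like model of acetonitrile the ranking is unchanged in 26, reversed in 1 and lost, as too close, in 11; that count includes this pair.

If the pair is a new one of this class, the difference in the gas phase serves as the estimate in the conductor-like model of acetonitrile, to within 2.3 kcal/mol eight times out of ten; the lower member stays the lower in 26 of 38 pairs that can be ranked; for a single reaction energy the median shift is 1.5 kcal/mol, above the difference's 1.0 kcal/mol yet under two times that; the 2.3 kcal/mol reflects how the differences scatter, not how accurate the continuum model is.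

The rule, applied to this pair, misses by 3.5 kcal/mol, outside the 2.3 kcal/mol allowed; in the gas phase as in the conductor-like model of acetonitrile, the lower reaction energy belongs to the hydrogen member.

How often such an estimate holds was counted on some computed cases of the class; for further cases it may hold less often.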